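`C[Si-:7](C)[S@@H+:6]CCc1cccc(F)c1`

Two methyl groups sit on the silicon Si7 and a chain of two methylene units on the sulfur S6, and that chain ends in a phenyl ring with a fluorine meta to the point of attachment: `C[Si-:7](C)[S@@H+:6]CCc1cccc(F)c1>>C[SiH:7](C)[S:6]CCc1cccc(F)c1`. As drawn, from left to right, this step is a shift of a hydrogen from sulfur to silicon in the Lewis adduct of a silylene with a single thiol molecule, the second half of the insertion into the S-H bond, computed in the gas phase. The left-hand molecule is neutral overall yet carries two formal charges, a minus on Si7 and a plus on S6. As drawn, Si7 has three bonds and a lone pair and holds no hydrogen of its own, while S6 has three bonds and a lone pair as well, one of those bonds going to H6. With four different things around it, counting the lone pair, S6 is drawn as a stereocentre with a defined configuration. The right-hand molecule is neutral too, and no atom in it carries a formal charge. Si7-H6 is the new bond there, which gives Si7 four bonds. S6-H6 is lost, which leaves S6 with two bonds and two lone pairs. The stereocentre marking is gone from S6, and Si7, with its two identical methyl groups, is drawn without one. Both reaction energies are differences between the reactant and the product, each at its lowest located minimum, product side less reactant side; geometries, harmonic frequencies and energies are all computed at B3LYP-D3(BJ)/def2-SVP in the gas phase; the class is one in which one molecule becomes another; free energies are for ideal gases at 298.15 K, each species at 1 atm; the entropy term of a correction is minus that temperature times the change of entropy, so a loss of entropy gives it a plus sign. A correction of +2.1 kcal/mol leads from this step's reaction energy of -54.1 kcal/mol in electronic energy to -52.0 kcal/mol in free energy. As many molecules come out as went in, so free motion is neither won nor lost to speak of: the entropy term alone comes to +1.5 kcal/mol; the rest of the correction, +0.6 kcal/mol, is zero-point energy and thermal enthalpy. Taking every class together, over 17,607 computed steps in which one molecule becomes another, none larger than 26 non-hydrogen atoms, the middle one of the corrections is +0.1 kcal/mol; four in five stay between -1.6 kcal/mol and +3.1 kcal/mol; a step of an unknown class can go by the rule by the count of molecules: its electronic reaction energy alone, with a margin of 3.0 kcal/mol. Counting this class alone, 141 steps give a median correction of +1.3 kcal/mol, four in five between +0.5 kcal/mol and +2.2 kcal/mol; this step's own correction lies inside that range. For a further step of the class: add 1.3 kcal/mol to its electronic reaction energy to obtain the one in free energy; margin 0.9 kcal/mol, the greatest distance from the median inside that range; at least four in five of the counted steps lie within it; neither margin says how accurate a reaction energy is at this level: each measures the spread of the correction; 0.9 kcal/mol on a median correction of 1.3 kcal/mol: more than half: what the class adds for a further step is the direction of the correction more than a number. On this step the rule by the count of molecules adds nothing: -54.1 kcal/mol against -52.0 kcal/mol computed, 2.1 kcal/mol apart, inside the count's margin of 3.0 kcal/mol. With the class's median instead, -54.1 kcal/mol plus 1.3 kcal/mol makes -52.8 kcal/mol, 0.8 kcal/mol away from the computed -52.0 kcal/mol, inside the class's margin of 0.9 kcal/mol; here the class's rule comes nearer.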